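`O=[S@:8](C(F)F)[O:5][CH2:4][CH:7]=[CH2:1]>>O=[S:8](C(F)F)([CH2:1][CH:7]=[CH2:4])=[O:5]`

`COc1cccc([S@@:8](=O)[O:5][CH2:4][CH:7]=[CH2:1])c1>>COc1cccc([S:8](=O)([CH2:1][CH:7]=[CH2:4])=[O:5])c1`

As drawn, from left to right, either reaction is a [2,3] rearrangement of an allyl sulfinate to an allyl sulfone.

The single change between the two structures is the group on S8: a difluoromethyl group in the difluoromethyl member, a 3-methoxyphenyl group in the 3-methoxyphenyl member. That second group is a benzene ring tied to S8 through one ring carbon, with its methoxy group meta to that carbon and further off from the reacting atoms. Everything else in the starting molecules is shared. S8 carries one doubly bonded oxygen and a singly bonded O5, and O5 leads to the allyl chain: C4 is a methylene, C7 the inner alkene carbon, C1 the terminal alkene carbon. In both members the C1-S8 bond forms and the C4-O5 bond breaks, and the reacting atoms S8, O5, C4, C7 and C1 form a ring of five atoms in the transition state. C1-C7 drops to a single bond, C7-C4 rises to a double bond, and O5-S8 rises to a double bond. The varied group sits directly on S8, an atom that gains a bond, and its own bond to S8 is unchanged. Each product is a sulfone: S8 bears two doubly bonded oxygens, the varied group and the allyl chain, now joined through C1, with the alkene between C7 and C4.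

The zero of both barriers is the reactant at its lowest located minimum; gaps of 1.0 kcal/mol or less are left uncalled; the numbers compared are barriers at B3LYP-D3(BJ)/def2-SVP in the gas phase; the geometries come from B3LYP-D3(BJ)/def2-SVP for both kinds of energy, the harmonic frequencies from the same level; for the free energies every molecule counts as an ideal gas at 1 atm and 298.15 K.

In electronic energy one finds a barrier of 35.2 kcal/mol for the difluoromethyl member and of 33.6 kcal/mol for the 3-methoxyphenyl member: the two lie 1.6 kcal/mol apart, and the 3-methoxyphenyl member has the lower barrier.

In free energy the barrier is 34.2 kcal/mol for the difluoromethyl member and 34.4 kcal/mol for the 3-methoxyphenyl member; the gap, 0.2 kcal/mol, is too close to call.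

Between electronic energy and free energy the two barriers move by -1.0 kcal/mol (the difluoromethyl member) and +0.8 kcal/mol (the 3-methoxyphenyl member); taken as the 3-methoxyphenyl member's barrier less the difluoromethyl member's, the gap is -1.6 kcal/mol in electronic energy and +0.2 kcal/mol in free energy, a move of 1.8 kcal/mol.

For the 97 pairs counted in this class, which 65 reactions make up, barriers move by 0.5 kcal/mol in the median, gaps by 0.7 kcal/mol, each taken without its sign; in eight of ten pairs the gap moves by 1.4 kcal/mol at most; counted over the 66 pairs whose gap is called in electronic energy: the same order in free energy in 44, the other order in none, too close to call in 22; this pair is one of those counted.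

For a further pair of this class, carry the gap over from electronic energy to free energy unchanged and allow 1.4 kcal/mol, which covers eight cases of ten; a barrier by itself moves by 0.5 kcal/mol in the median, no further than a gap (0.7 kcal/mol); how true the harmonic treatment is lies outside these numbers.

For this pair the gap's move is 1.8 kcal/mol: beyond the 1.4 kcal/mol that covers eight cases of ten; the 3-methoxyphenyl member has the lower barrier in electronic energy; in free energy the two are too close to call.

How often such an estimate holds was counted on some computed cases of the class; for further cases it may hold less often.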